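Start with the groups around the reacting atoms in this reaction: `C[C:7](/[CH:1]=[C:5](/c1cc(F)cc(F)c1)[CH:9]=[CH2:6])=[C:8]=O>>C[C:7]1=[CH:1][C:5](c2cc(F)cc(F)c2)=[CH:9][CH2:6][C:8]1=O`. What sits where? C8 carries the ketene oxygen and is double-bonded to C7, and C7 bears a methyl group. At the other end of the chain stands C6, a methylene end, double-bonded to C9. Between them lie C1, which carries one hydrogen, and C5, which bears the difluorophenyl ring.

Which bond has to form? C8-C6 forms, and you can count the new ring in the product as drawn: C8, C7, C1, C5, C9 and C6 make six atoms. Now compare the two sides. C8-C7 drops to a single bond, C7-C1 rises to a double bond, C1-C5 drops to a single bond, C5-C9 rises to a double bond, and C9-C6 drops to a single bond. As drawn, from left to right, this step is a six-electron ring closure of a dienylketene to a cyclohexa-2,4-dienone.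

The saddle point and the minima on both sides were optimised at B3LYP-D3(BJ)/def2-SVP, and every other level here is a single point on those geometries. So how high is the barrier, what is the reaction energy, and how far do these numbers differ from level to level?

Before any number, note that the level is B3LYP-D3(BJ)/def2-SVP in the gas phase and the energies are given in electronic energy, unless something else is named; a barrier is counted from the minimum at the reactant end of the path. Your starting point is a 6.4 kcal/mol barrier in electronic energy above the minimum at the reactant end of the path at B3LYP-D3(BJ)/def2-SVP in the gas phase. Beside it stands a reaction energy in electronic energy between the minima at the two ends of the path at B3LYP-D3(BJ)/def2-SVP in the gas phase that comes to -32.8 kcal/mol.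

What does the dispersion term do here? At B3LYP-D3(BJ)/def2-SVP, in electronic energy, the D3(BJ) dispersion term moves the barrier, counted from the minimum at the reactant end of the path, by 0.6 kcal/mol, which counts as about the same. The level with that term removed carries a 7.0 kcal/mol barrier in electronic energy above the minimum at the reactant end of the path at B3LYP/def2-SVP//B3LYP-D3(BJ)/def2-SVP in the gas phase. For the two ends, you read a reaction energy in electronic energy between the minima at the two ends of the path at B3LYP/def2-SVP//B3LYP-D3(BJ)/def2-SVP in the gas phase that comes to -32.7 kcal/mol.

Now take the basis set. The next level differs from the geometry's own in its basis set alone. There you find a 7.4 kcal/mol barrier in electronic energy above the minimum at the reactant end of the path at B3LYP-D3(BJ)/def2-TZVP//B3LYP-D3(BJ)/def2-SVP in the gas phase. The two ends are separated by a reaction energy in electronic energy between the minima at the two ends of the path at B3LYP-D3(BJ)/def2-TZVP//B3LYP-D3(BJ)/def2-SVP in the gas phase that comes to -29.8 kcal/mol.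

What about other functionals? The next level keeps the basis set of the geometry's own level. You find there a 5.6 kcal/mol barrier in electronic energy above the minimum at the reactant end of the path at PBE0-D3(BJ)/def2-SVP//B3LYP-D3(BJ)/def2-SVP in the gas phase. Its counterpart for the two ends is a reaction energy in electronic energy between the minima at the two ends of the path at PBE0-D3(BJ)/def2-SVP//B3LYP-D3(BJ)/def2-SVP in the gas phase that comes to -37.2 kcal/mol. Going from B3LYP-D3(BJ)/def2-SVP to PBE0-D3(BJ)/def2-SVP//B3LYP-D3(BJ)/def2-SVP, in electronic energy in the gas phase, moves the barrier, counted from the minimum at the reactant end of the path, by 0.8 kcal/mol, which counts as about the same.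

A further functional on that basis set carries a 9.3 kcal/mol barrier in electronic energy above the minimum at the reactant end of the path at ωB97X-D/def2-SVP//B3LYP-D3(BJ)/def2-SVP in the gas phase. With it goes a reaction energy in electronic energy between the minima at the two ends of the path at ωB97X-D/def2-SVP//B3LYP-D3(BJ)/def2-SVP in the gas phase that comes to -36.0 kcal/mol. Going from B3LYP-D3(BJ)/def2-SVP to ωB97X-D/def2-SVP//B3LYP-D3(BJ)/def2-SVP, in electronic energy in the gas phase, raises the barrier, counted from the minimum at the reactant end of the path, by 2.9 kcal/mol.

One level remains, and it differs from the geometry's own in both functional and basis set. It carries a 10.3 kcal/mol barrier in electronic energy above the minimum at the reactant end of the path at M06-2X/def2-TZVP//B3LYP-D3(BJ)/def2-SVP in the gas phase. With it goes a reaction energy in electronic energy between the minima at the two ends of the path at M06-2X/def2-TZVP//B3LYP-D3(BJ)/def2-SVP in the gas phase that comes to -31.1 kcal/mol. Going from B3LYP-D3(BJ)/def2-SVP to M06-2X/def2-TZVP//B3LYP-D3(BJ)/def2-SVP, in electronic energy in the gas phase, raises the barrier, counted from the minimum at the reactant end of the path, by 3.9 kcal/mol.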